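Look at `CC[C:7]#[N+:4][CH-:9]/[CH:8]=[CH:10]\[CH3:6]>>CC/[CH:7]=[N:4]/[CH:9]=[CH:8]\[CH:10]=[CH2:6]` and start with what sits on the reacting atoms. Which carbon holds H6? That is C6, a methyl group on C10. And the carbon at the other end? C7 carries an ethyl group and is triply bonded to N4.

The step drawn here, read from left to right, is a [1,6] shift of hydrogen from a methyl group, cis to the dipole on the far carbon of the vinyl group, to the nitrile carbon of a C-vinyl nitrile ylide, giving a 2-azatriene.

In the reactant you see a positive formal charge on N4 and a negative one on C9, which bears one hydrogen and is bonded to C8. Which bonds change? H6-C6 breaks and H6-C7 forms. C6-C10 rises to a double bond, C10-C8 drops to a single bond, and C8-C9 rises to a double bond. What do you get? The product has no formal charges. C7 bears the former H6 and the ethyl group and is doubly bonded to N4, and C6 is a methylene end.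

Every structure stays as optimised in the gas phase; a solvent model changes the energy alone; the barriers told here are electronic energies, all at B3LYP-D3(BJ)/def2-SVP; every barrier is taken from the reactant at its lowest located minimum.

The barrier of this step is 12.6 kcal/mol in the gas phase, 13.6 kcal/mol in a conductor-like polarizable continuum model of acetonitrile, and the shift is +1.0 kcal/mol.

With 166 steps of this class counted, this change of medium moves the barrier by +1.2 kcal/mol in the median; +0.8 kcal/mol to +1.5 kcal/mol covers eight of ten steps; this step, itself counted, lies within that span.

Turning to a further step of this class, the barrier in the gas phase plus 1.2 kcal/mol serves as the estimate of the one in the conductor-like model of acetonitrile, in most cases within 0.4 kcal/mol (so far does the span reach from its median); the margin is on the shift alone, not on how true the continuum model is.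

This step's barrier by the rule is 12.6 kcal/mol plus 1.2 kcal/mol, which is 13.8 kcal/mol; in the conductor-like model of acetonitrile the calculation finds 13.6 kcal/mol, so that 0.2 kcal/mol lies between the two, inside the margin; the barrier in the gas phase, left as it is, lies 1.0 kcal/mol from the value computed in the conductor-like model of acetonitrile.

How often such an estimate holds was counted on some computed cases of the class; for further cases it may hold less often.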